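Begin at the reactant end of the path, before any bond has started to change, with the reaction as drawn: `N#Cc1cccc([C@:2]2(C(F)(F)F)[CH2:9][C:7](=O)[O:5]2)c1>>N#Cc1cccc([C:2](C(F)(F)F)=[CH2:9])c1.O=[C:7]=[O:5]`. As drawn, from left to right, this step is a loss of carbon dioxide from a beta-lactone ([2+2] cycloreversion to an alkene).

On the left stands one molecule, `N#Cc1cccc([C@]2(C(F)(F)F)CC(=O)O2)c1`, and the drawing tells a working chemist plenty about it. On the right stand two, the alkene `C=C(c1cccc(C#N)c1)C(F)(F)F` and carbon dioxide `O=C=O`. No reagent appears on either side: one molecule goes in, two come out.

The lactone ring has four members. Walking round it, one meets C2, then C9, then C7, then O5, and from O5 the ring returns to C2. C2 carries no hydrogen. Beside its two ring bonds it bears a trifluoromethyl group and a benzene ring, and that benzene ring has a cyano group meta to the point where C2 is attached. With four different groups on it, C2 is a stereocentre, and the drawing marks it as one. C9 is a plain methylene carbon, with two hydrogens and its two ring bonds. C7 is the carbonyl carbon of the lactone: it is bonded to C9, to the ring oxygen O5, and to a carbonyl oxygen outside the ring. O5 has its two ring bonds, to C2 and to C7, and nothing else.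

All four bonds of the ring take part in the change. Two bonds break, and they share no atom. C9-C7 breaks. C2-O5 breaks. The other two ring bonds stay and change their order. C9-C2 rises to a double bond, and this is the alkene of the product. O5-C7 rises to a double bond, and this stands beside the carbonyl group already on C7, which gives carbon dioxide. The stereocentre at C2 is gone in the alkene, where the trifluoromethyl group and the benzene ring both sit on C2 and C9 is the methylene end. The cyano group and the carbon-fluorine bonds are not among the bonds that change.

Counted from the minimum at the reactant end of the path, the energies are electronic, at B3LYP-D3(BJ)/def2-SVP in the gas phase; how far a bond has come is measured by the share made of its change in Wiberg bond order from end to end of the path. 39.4 kcal/mol is the barrier, -15.1 kcal/mol the reaction energy. The saddle point has C9-C7 at 1.75 Å (bond order 0.60) and C2-O5 at 2.20 Å (bond order 0.17). 59%: so far, on the mean, the two breaking bonds have come at the saddle point; over 167 steps of the class, computed alike, the median is 59%, and the middle eight tenths run from 56% to 60%: this step lies at that median. Of these steps the half with a reaction energy of -14.9 kcal/mol or under has its saddle points at a median of 58%, the other half at 59%: within a point of each other: in this class the two halves do not part; this step is of the more downhill half. Three classes computed alike, in the order of their median reaction energies, each with that median and with the median of how far the bonds have come at its saddle points: a gas-phase insertion of a singlet carbene into the O-H bond of a single alcohol molecule, 31 steps: -60.7 kcal/mol, 59%; this step's class, 167 steps: -14.9 kcal/mol, 59%; a 1,5-electrocyclisation of a vinyldiazo compound to a 3H-pyrazole, 70 steps: -2.4 kcal/mol, 41%. Over the steps of this step's class the bond in C9-C7's place is the further along at the saddle point in 0 of every 100, the one in C2-O5's place in 98; in 2 the two are level or no call can be made; in this step C2-O5 is the further along. Eight of ten or more of the steps of this step's class keep within 3 points of its median; allow for as much on a next step of the class. On the same geometries the more reliable ωB97M-V/def2-TZVP gives this step a barrier of 47.1 kcal/mol. At ωB97M-V/def2-TZVP the median reaction energy for the 1,5-electrocyclisation of a vinyldiazo compound to a 3H-pyrazole would be about -9 kcal/mol in place of -2.4 kcal/mol.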